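`C1C2(CCNCC2)C[C@@:2](S(=O)(c2ccc(Oc3ccc(OC(F)(F)F)cc3)cc2)=[O:8])(C1)[C:3](=[O:4])[NH:6][c:5]1[cH:7]cccn1`

A cyclopentane ring and a piperidine ring share a single spiro carbon. C2 of the cyclopentane ring, a quaternary carbon, carries a sulfonyl group and the amide carbonyl carbon C3. The sulfonyl group leads to a benzene ring, and an ether oxygen joins that ring to a further benzene ring bearing a trifluoromethoxy group. The amide nitrogen N6 holds H6 and a pyridine ring, attached through C5, the ring carbon beside the ring nitrogen.

`C1C2(CCNCC2)C[C@@:2](S(=O)(c2ccc(Oc3ccc(OC(F)(F)F)cc3)cc2)=[O:8])(C1)[C:3](=[O:4])[NH:6][c:5]1[cH:7]cccn1`

The moving part is C3-N6. No bond forms or breaks: this is a turn about the carbon-nitrogen bond in an N-aryl amide. The task is to read how this link turns and what the turn costs. A neural network potential named OrbMol v2 yielded the geometries and energies.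

The forecaster had the drawing, the kind of step and a note on the starting form, and no number. It reasoned that turning C3-N6 broke the donation of the nitrogen lone pair into the carbonyl, that the pyridine ring already drew on that lone pair, and that the crowded quaternary carbon strained the planar form a little, which together lowered the barrier somewhat. It took the start as the favoured arrangement, with C5 on the side of O4, the pyridine ring coplanar with the amide, and the hydrogen on C7 in weak contact with O4. H6 bonded to sulfonyl oxygen O8 in a compact ring, and the forecaster judged that losing this hydrogen bond during rotation pushed the barrier back up. At the end, it reasoned, H6 sat beside O4 and gained nothing, while the pyridine ring, pressed against the quaternary carbon and its substituents, twisted and lost conjugation, leaving the end well uphill. At the saddle it placed the nitrogen lone pair perpendicular to the carbonyl system, with the nitrogen partly pyramidal and C3-N6 stretched.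

OrbMol v2 was trained to match ωB97M-V in def2-TZVPD. The side of O4 is held by C5 in the first minimum and by H6 in the second minimum. The dihedral angle O4-C3-N6-C5 goes from about 0° in the first minimum to -83° at the transition state and to about 175° in the second minimum, and the torsion O4-C3-N6-H6 is about 160° in the first minimum, 57° at the saddle and about -15° in the second minimum. C3-N6 is 1.37 Å in the first minimum, 1.44 Å at the saddle point and 1.37 Å in the second minimum, and the guess of 1.44 Å for the axis at the transition state met the computed value. The angle sum at N6 moves from 356° through about 345° at the saddle point to 359°, and C3-C2 runs from 1.54 Å through 1.52 Å at the saddle to 1.54 Å. At the saddle point the contact H6···O8 is 2.7 Å; it is 2.0 Å in the first minimum and 4.2 Å in the second minimum. At the transition state C5 and H6 straddle the carbonyl plane and lean toward O4. N6-C5 turns as well on the way, and the departure from flat about N6-C5 reads about 15° at the saddle point, against about 50° in the first minimum and about 55° in the second minimum. The guess that the pyridine ring starts coplanar with the amide did not hold for the conformer computed. The group joined through C3-C2 turns as well. Gas-phase electronic energy is meant, counted from the starting minimum. The turn meets a barrier of 11.4 kcal/mol, with 7.0 kcal/mol for the reverse step. A single starting conformer stands behind the barrier. The guess for the barrier, 16.5 kcal/mol, lay 5.1 kcal/mol too high. The end lies 4.4 kcal/mol above the start, and the guess for end minus start, 8.0 kcal/mol, ended up 3.6 kcal/mol too high. Just one of the two paths over the top was computed.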